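Start with what the forecaster had in front of it: the structures, the bond that changes, the level, the medium and the question. You should note what it lacked, which was any number from the calculation. Here is the step as drawn: `N/C(c1[cH:5][cH:1][c:2](OCc2cc(/C(N)=N/[H])ccc2)c(c1)OC)=N\[H].[CH3:8]>>[H]/N=C(\N)c1cc(ccc1)CO[C:2]1[C@H:1]([CH3:8])[CH:5]=C(C=C1OC)/C(N)=N/[H]`. The change drawn is an attack of a small carbon radical on a carbon of a six-membered aromatic ring.

What can you read off the drawing? The methyl carbon is C8. C1 is a ring carbon that carries hydrogen, and its neighbours are C5 and C2. C2 bears the benzyloxy group. One new bond forms, C1-C8, and in the drawn product C1-C2 and C5-C1 are both single bonds.

So what would someone reason from this alone? The forecaster reasoned that the unpaired electron in the product would spread over C2, C5 and the carbon para to C1. It reasoned that the oxygen on C2 should help through its lone pair. The methoxy and amidine carbons were expected to lie on nodes and should have small effects. The forecaster thought polar effects should be weak because the methyl radical is nearly neutral. It expected the site to behave like a slightly activated benzene ring. The forecaster argued that the strong new bond would offset the disruption of the ring. The substituents might lower the electronic cost slightly. The forecaster reasoned that bringing two separate species together would add an entropy penalty on top. The forecaster expected the step to release energy, so the forming bond should be long at the transition state.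

Now to the calculation: the zero is the separate molecules, with gas-phase free energy (low modes after Grimme, 1 atm and 298 K). A neural network potential named OrbMol v2 produced both energies and geometries.

What about the overall balance? The step comes with a reaction energy that comes to -0.4 kcal/mol between the separate, relaxed molecules of the two sides. And how high is the saddle point? The computation yields a barrier of 20.6 kcal/mol. The blind guess of 16.0 kcal/mol for the barrier lay 4.6 kcal/mol too low. The path was followed from a single starting conformer.

Take the two ring bonds at C1 next. They stand at a C1-C2 distance of 1.38 Å at the reactant end of the path and a C5-C1 distance of 1.39 Å at the start of the path. Next come a C1-C2 distance of 1.41 Å at the saddle and a C5-C1 distance of 1.42 Å in the transition structure. Then you read a C1-C2 distance of 1.50 Å at the product end of the path and a C5-C1 distance of 1.50 Å at the path's end.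

What of the new bond? It shows C1-C8 measuring 1.55 Å at the path's product end. And how long is it at the transition state? The computed structure has a C1-C8 length of 2.15 Å in the transition state. The forecast of 2.28 Å for C1-C8 came out 0.13 Å too long. The potential imitates ωB97M-V with def2-TZVPD. The energy of the separated reactants was raised by four tenths of a kcal/mol, a shift fitted to DFT on similar steps.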